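`c1c(Cl)cc[c:8]([C:5]([NH:3][c:7]2[c:6](C(OCC)=O)nc(o2)-c2ccc(cc2)OCc2c(Cl)cccc2Cl)=[O:1])[cH:4]1`

Start with the rings: a central oxazole carries an ethyl ester at C6 and an amide nitrogen at C7, and the carbon between its oxygen and nitrogen holds a benzene ring. That benzene ring bears, para to the oxazole, an oxygen leading through a methylene to another benzene ring with chlorines on both carbons flanking the methylene. N3 joins C7 to the carbonyl carbon C5, and C5 joins C8 of a para-chlorophenyl ring. Here it is: `c1c(Cl)cc[c:8]([C:5]([NH:3][c:7]2[c:6](C(OCC)=O)nc(o2)-c2ccc(cc2)OCc2c(Cl)cccc2Cl)=[O:1])[cH:4]1`. The moving part is C5-N3, with O1 on C5 and H3 on N3. What happens here is a rotation around the bond from carbon to nitrogen in an N-aryl amide. Everything else in the drawing stays bonded as it was. Both geometries and energies were produced by the neural network potential OrbMol v2.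

Looking only at the drawing, the forecaster placed H3 on the side of O1 at the start, which put C7 beside the benzoyl ring in the less favoured cis arrangement, with the two rings crowded together. The end state, with C7 beside O1 and H3 beside the benzoyl ring, looked like the usual extended amide, and the forecaster called the turn downhill, tempered by some lone-pair repulsion around O1. The hydrogen bond from H3 to the ester carbonyl on C6 seemed available in both forms and was left to cancel. For the barrier, the forecaster reasoned that the twist lost amide resonance, but that this resonance was already weakened because the nitrogen lone pair was also drawn into the oxazole and towards the ester. The gas phase offered no polar stabilisation of the ground state, and the climb from the cis start was taken as shorter than the climb from the stable form by the downhill gain. At the saddle point the forecaster pictured a pyramidalised nitrogen and C5-N3 stretched toward a single bond.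

Now the calculation. Energies are gas-phase electronic energy, measured from the first minimum. It gives a barrier of 10.3 kcal/mol. A single initial conformer underlies the barrier. The same saddle point gives a barrier of 11.3 kcal/mol for the way back. The end lies 1.0 kcal/mol below the start. On the barrier the forecaster gave 12.5 kcal/mol, which is 2.2 kcal/mol too high. On the end minus the start the forecaster offered -3.5 kcal/mol, which is 2.5 kcal/mol too low.

On to the geometry. H3 and C7 trade places: H3 is on the side of O1 before the turn, C7 after the turn. At the transition state H3 and C7 straddle the carbonyl plane and lean toward O1. The torsion O1-C5-N3-H3 reads 65° in the transition state, against about 15° before the turn and about 170° after the turn. The dihedral angle O1-C5-N3-C7 moves from about -160° before the turn to -64° in the transition structure and to about 0° after the turn. C5-N3 passes from 1.39 Å before the turn to 1.46 Å in the transition state and to 1.38 Å after the turn. The forecast of 1.44 Å for the axis at the transition state proved 0.02 Å too short. The sum of the three bond angles at N3 moves from 360° through about 340° in the transition structure to 359°. The tilt about C7-N3, counted from flat, is about 10° before the turn, about 35° in the transition state and about 10° after the turn. A turn about C5-C8 comes with the motion, and the departure from flat about C5-C8 reads about 5° at the saddle, against about 45° before the turn and about 15° after the turn. Only one of the two paths over the top was computed. All the numbers above belong to the path through this saddle point. The potential approximates ωB97M-V in def2-TZVPD.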